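Look at the two molecules before anything else. The diene is `Cl[c:10]1o[cH:6][cH:1][cH:3]1`, a five-membered ring with one oxygen; its terminus C10 carries a chlorine, its other terminus C6 carries only a hydrogen. The partner is `O=C1C=C(F)C(=O)[CH:9]=[CH:8]1`, a six-membered ring with two carbonyl groups and two carbon-carbon double bonds. One of these double bonds, C8-C9, bears two hydrogens. The other one is drawn with labels in `O=C1C=CC(=O)[CH:4]=[C:2]1F`: C2 carries the fluorine and C4 a hydrogen.

How many ways can the two meet? Eight. In path 1 and path 2 the bonds C10-C8 and C6-C9 form; path 1 is endo and path 2 exo. In path 3 and path 4 the new bonds are C10-C9 and C6-C8, endo and exo in that order. On the fluorinated double bond, path 7 and path 8 have C10-C4 and C6-C2 as new bonds, endo and exo. Path 5 and path 6 have C10-C2 and C6-C4 as new bonds, again endo and exo, and here the carbon with chlorine is joined to the carbon with fluorine. In each path the reacting atoms make a ring of six atoms at the transition state.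

What would you guess from the drawings alone? The forecaster reasoned that fluorine feeds lone-pair density into its own double bond, and it reasoned that C2 would be reluctant to become a fully substituted saturated carbon. The four paths at the fluorinated double bond should therefore come above the four paths at the unsubstituted one. The forecaster argued that C6 has the larger frontier coefficient of the diene, and it thought that C8 would be the terminus most ready to accept electrons. Pairing C6 with C8 should then put path 3 and path 4 below path 1 and path 2. The forecaster expected that path 7 and path 8 would come below path 5 and path 6, which would have to join the two halogen-bearing carbons. Within each pair the endo path was expected to come below its exo twin.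

Now the energies, and the convention comes along: barriers are counted from the separated molecules; unless something else is named they are given in electronic energy, in the gas phase, at ωB97M-V/def2-TZVP//B3LYP-D3(BJ)/def2-SVP. On the ranking, the blind forecast that the barriers would rise in the order path 3, path 4, path 1, path 2, path 7, path 8, path 5 and path 6 does not hold: in rising order of the barrier in electronic energy above the separated molecules at ωB97M-V/def2-TZVP//B3LYP-D3(BJ)/def2-SVP in the gas phase: path 1, 13.7 kcal/mol, and path 3, 13.7 kcal/mol, about the same; path 4, 15.4 kcal/mol, and path 2, 15.5 kcal/mol, about the same; path 7, 17.5 kcal/mol, and path 8, 17.6 kcal/mol, and path 5, 18.0 kcal/mol, and path 6, 18.0 kcal/mol, about the same.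

Take the pair at the unsubstituted double bond in endo form. Here the barrier in electronic energy above the separated molecules at ωB97M-V/def2-TZVP//B3LYP-D3(BJ)/def2-SVP in the gas phase of path 3 and that of path 1 lie 0.0 kcal/mol apart, which counts as about the same. In the calculation, path 3 and path 1 lie too close to name a winner. Across the whole set you find a range of 4.3 kcal/mol between the lowest and the highest value of the barrier in electronic energy above the separated molecules at ωB97M-V/def2-TZVP//B3LYP-D3(BJ)/def2-SVP in the gas phase in the series.

How do the saddle points look? A word on definitions: charges are IAO charges and bond orders are Wiberg bond orders in the IAO basis, at B3LYP-D3(BJ)/def2-SVP. For position along the path, the transition state is central in all eight paths. On the two new bonds, at the transition state of path 1, C6-C9 and C10-C8 are about equally far along, and at the transition state of path 4, C6-C8 is further along than C10-C9. The optimised structures show a synchronicity of 0.98 at the transition state of path 1 and a synchronicity of 0.73 at the transition state of path 6.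

Now the product side. Path 3 comes to a reaction energy on path 3 of -14.0 kcal/mol in electronic energy between the separate, relaxed molecules of the two sides at ωB97M-V/def2-TZVP//B3LYP-D3(BJ)/def2-SVP in the gas phase. Path 5 has a reaction energy on path 5 of -10.5 kcal/mol in electronic energy between the separate, relaxed molecules of the two sides at ωB97M-V/def2-TZVP//B3LYP-D3(BJ)/def2-SVP in the gas phase. Does the reaction energy go along with the barrier here?

Among the eight paths, in every pair that differs in both, the lower barrier in electronic energy above the separated molecules at ωB97M-V/def2-TZVP//B3LYP-D3(BJ)/def2-SVP in the gas phase goes with the lower reaction energy between the separate, relaxed molecules of the two sides; in four further pairs the barrier differs though the reaction energy does not.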